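Start with the drawing: `O=[c:5]1[o:9][c:7](-c2ccc(Cl)cc2)[n:6][s:1]1>>O=[C:5]=[O:9].Clc1ccc([C:7]#[N+:6][S-:1])cc1`. The starting material of this member, `O=[c:5]1[o:9][c:7](-c2ccc(Cl)cc2)[n:6][s:1]1`, has a five-membered ring with a carbonyl oxygen outside the ring and an aryl group on it. C5 holds the carbonyl oxygen and sits between S1 and O9. C7 sits between O9 and N6 and holds the 4-chlorophenyl group. Two bonds break, C7-O9 and S1-C5. C5 and O9 leave as carbon dioxide, `O=[C:5]=[O:9]`. C5-O9 gains double-bond character. What stays on the aryl ring is the chain of C7, N6 and S1, `[S-:1][N+:6]#[C:7]c1ccc(Cl)cc1`, with C7-N6 drawn as a triple bond.

The partner is `COc1ccc(-[c:7]2[n:6][s:1][c:5](=O)[o:9]2)cc1`, with the same ring. The one change is the aryl group on C7: 4-methoxyphenyl in place of 4-chlorophenyl. C7 is a reacting atom. The chlorine or the methoxy group stands at the para position of that aryl ring, away from the ring that comes apart.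

What should a para group do from there? The forecaster reasoned that C7 would become electron-poor in the transition state, with O9 taking electron density away. It reasoned that a para methoxy group would feed electron density through the aryl ring into C7 at just that moment. The forecaster expected the para chlorine to offer weak help and to pull slightly the other way. The forecaster concluded that the 4-methoxyphenyl member would have the lower barrier. The forecaster judged that the charge separation would be only partial. The forecaster guessed a figure for the gap from that.

Unless something else is named, an energy here is an electronic energy at ωB97M-V/def2-TZVP on geometries from B3LYP-D3(BJ)/def2-SVP in the gas phase, and a barrier is counted from the reactant at its lowest located minimum. Now the direction of the effect. The blind forecast that the 4-methoxyphenyl member would have the lower barrier holds: the barrier in electronic energy above the reactant at its lowest located minimum at ωB97M-V/def2-TZVP//B3LYP-D3(BJ)/def2-SVP in the gas phase for the 4-methoxyphenyl member, 40.5 kcal/mol, is lower than that for the 4-chlorophenyl member, 42.0 kcal/mol. The barrier in electronic energy above the reactant at its lowest located minimum at ωB97M-V/def2-TZVP//B3LYP-D3(BJ)/def2-SVP in the gas phase of the 4-methoxyphenyl member lies 1.5 kcal/mol below that of the 4-chlorophenyl member. The blind forecast of 1.5 kcal/mol for the gap by which the 4-methoxyphenyl member would lie below the other, both barriers taken in electronic energy above the reactant at its lowest located minimum at ωB97M-V/def2-TZVP//B3LYP-D3(BJ)/def2-SVP in the gas phase, came out exactly right, which counts as a hit.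

Now the transition states themselves. Bond orders are Wiberg bond orders in the IAO basis, at B3LYP-D3(BJ)/def2-SVP. The transition state is late in both members. The aryl group stands on C7, the carbon that loses its bond to O9. The bond to ask about is C7-O9, then S1-C5, in each member in turn. At the transition state of the 4-chlorophenyl member, C7-O9 is further along than S1-C5. Turning to the methoxy compound, at the transition state of the 4-methoxyphenyl member, S1-C5 is less advanced than C7-O9. Put the two compounds side by side on how far these bonds have come, and the two members are about the same in the mean share of their change in bond order that the two breaking bonds have made, the share of its change in bond order that C7-O9 has made, the share of its change in bond order that S1-C5 has made and the synchronicity, all at the transition state.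

Where each step ends is the next thing to look at: two separate molecules, carbon dioxide and the aryl product. The reaction energy in electronic energy between the separate, relaxed molecules of the two sides at ωB97M-V/def2-TZVP//B3LYP-D3(BJ)/def2-SVP in the gas phase for the 4-chlorophenyl member, 22.3 kcal/mol, and that for the 4-methoxyphenyl member, 21.8 kcal/mol, are about the same.

That leaves the barriers once more, on the energies that come with the geometries themselves. The barrier in electronic energy above the reactant at its lowest located minimum at B3LYP-D3(BJ)/def2-SVP in the gas phase for the 4-chlorophenyl member, 34.2 kcal/mol, and that for the 4-methoxyphenyl member, 33.4 kcal/mol, are about the same.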